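`CC(C)(C1CCCC1)[c:1]1[n:8][s:6][c:4](=O)[o:3]1`

Both molecules are built on the same five-membered ring, and the drawn structures show at once what surrounds the reacting atoms. In the ring, C1 is bonded to N8 and O3, N8 is bonded to S6, and the carbonyl carbon C4 closes the circuit between S6 and O3. On C1 stands a saturated carbon with two methyl groups, and the third group on this carbon is the one change in the pair: a cyclopentyl ring in `CC(C)([c:1]1[n:8][s:6][c:4](=O)[o:3]1)C1CCCC1`, an acetyl group in `CC(=O)C(C)(C)[c:1]1[n:8][s:6][c:4](=O)[o:3]1`. The changed group sits on no reacting atom; it is attached to the atom next to C1. The step, drawn for the cyclopentyl member, is `CC(C)(C1CCCC1)[c:1]1[n:8][s:6][c:4](=O)[o:3]1>>CC(C)(C1CCCC1)[C:1]#[N+:8][S-:6].O=[C:4]=[O:3]`. C1-O3 breaks and S6-C4 breaks, and C4 and O3 leave with the carbonyl oxygen as carbon dioxide, in which C4-O3 rises to a double bond. In the remaining chain, C1 is triply bonded to N8, with a formal positive charge on N8 and a formal negative charge on S6. The acetyl member is drawn with the same changes.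

What can a group one carbon removed from C1 do to the barrier? The forecaster reasoned that the saturated carbon would insulate C1 from any pi system, and that the influence would be transmitted inductively. The forecaster argued that the acetyl group would draw electron density away from C1 and slightly destabilize the developing nitrile sulfide. The cyclopentyl group should donate weakly and modestly stabilize that fragment. The forecaster expected close barriers, with the cyclopentyl member slightly lower.

Energies are given in electronic energy at ωB97M-V/def2-TZVP//B3LYP-D3(BJ)/def2-SVP in the gas phase, unless something else is named, and a barrier is counted from the reactant at its lowest located minimum. On the direction of the effect, the blind forecast that the cyclopentyl member would have the lower barrier holds: the barrier in electronic energy above the reactant at its lowest located minimum at ωB97M-V/def2-TZVP//B3LYP-D3(BJ)/def2-SVP in the gas phase for the acetyl member, 38.8 kcal/mol, is higher than that for the cyclopentyl member, 36.5 kcal/mol. The blind forecast of 1.0 kcal/mol for the gap by which the cyclopentyl member would lie below the other, both barriers taken in electronic energy above the reactant at its lowest located minimum at ωB97M-V/def2-TZVP//B3LYP-D3(BJ)/def2-SVP in the gas phase, came out 1.3 kcal/mol too small, which counts as a hit. Set side by side, the barrier in electronic energy above the reactant at its lowest located minimum at ωB97M-V/def2-TZVP//B3LYP-D3(BJ)/def2-SVP in the gas phase of the cyclopentyl member lies 2.3 kcal/mol below that of the acetyl member.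

How far has each breaking bond come at the two saddle points? Bond orders are Wiberg bond orders in the IAO basis and charges are IAO charges, at B3LYP-D3(BJ)/def2-SVP. The group stands next to C1, and C1-O3 is the bond to ask about next, then S6-C4. At the transition state of the cyclopentyl member, C1-O3 is further along than S6-C4. C1-O3 is further along than S6-C4 at the transition state of the acetyl member. The shares of bond change and the charges on the reacting atoms come next: the two members are about the same in the share of its change in bond order that C1-O3 has made, the share of its change in bond order that S6-C4 has made, the charge on C1, the charge on S6, the charge on C4 and the charge on O3, all at the transition state. As for the place of the saddle point along the path, the transition state is late in both members.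

Where does the step end? The reaction energy in electronic energy between the separate, relaxed molecules of the two sides at ωB97M-V/def2-TZVP//B3LYP-D3(BJ)/def2-SVP in the gas phase for the cyclopentyl member, 19.7 kcal/mol, is lower than that for the acetyl member, 22.3 kcal/mol. For the energies of the geometry calculation itself, the barrier in electronic energy above the reactant at its lowest located minimum at B3LYP-D3(BJ)/def2-SVP in the gas phase for the acetyl member, 32.1 kcal/mol, is higher than that for the cyclopentyl member, 30.9 kcal/mol.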